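Let us read the drawing group by group, starting from `CS(=O)(=O)[N:7]=[N+:3]=[N-:1].O=C1OC[CH:2]=[CH:5]1>>CS(=O)(=O)[N:7]1[N:3]=[N:1][C@@H:5]2C(=O)OC[C@H:2]12`. On the azide, N7 carries the methylsulfonyl group, N3 is the middle one of the three nitrogens and N1 is the terminal one. The other molecule is a five-membered ring, and C2 and C5 are the two carbons of its double bond. C5 is bonded to the carbonyl carbon of the ring ester. C2 is bonded to the ring methylene, whose other neighbour is the ring oxygen. Two new bonds form, N7-C2 and N1-C5. N7-N3 drops to a single bond and C2-C5 drops to a single bond.

As drawn, from left to right, this step is a 1,3-dipolar cycloaddition of an azide to an alkene.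

At the saddle point of this step the reacting atoms form a ring of five atoms. That saddle point and the minima on both sides were optimised at B3LYP-D3(BJ)/def2-SVP, and every other level on our board is a single point on those geometries. Three questions go up now. How high is the barrier at the geometry's own level? What reaction energy stands beside it? How far does each number differ at the other levels?

We need one convention here: energies are given in electronic energy at B3LYP-D3(BJ)/def2-SVP in the gas phase and a barrier is counted from the separated molecules, unless something else is named. The calculation gives a barrier of 13.6 kcal/mol at B3LYP-D3(BJ)/def2-SVP in the gas phase, in electronic energy, above the separated molecules. Beside it we write a -22.6 kcal/mol reaction energy at B3LYP-D3(BJ)/def2-SVP in the gas phase, in electronic energy, between the separate, relaxed molecules of the two sides.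

What does the second basis set give, with the same functional? We compute a barrier of 19.1 kcal/mol at B3LYP-D3(BJ)/def2-TZVP//B3LYP-D3(BJ)/def2-SVP in the gas phase, in electronic energy, above the separated molecules. The two sides of the reaction are separated by a -14.6 kcal/mol reaction energy at B3LYP-D3(BJ)/def2-TZVP//B3LYP-D3(BJ)/def2-SVP in the gas phase, in electronic energy, between the separate, relaxed molecules of the two sides. With B3LYP-D3(BJ)/def2-SVP as the reference, B3LYP-D3(BJ)/def2-TZVP//B3LYP-D3(BJ)/def2-SVP gives a barrier, counted from the separated molecules, that is 5.5 kcal/mol higher, in electronic energy in the gas phase.

What does a second functional give on that same basis set? Here we write down a barrier of 18.4 kcal/mol at PBE0-D3(BJ)/def2-TZVP//B3LYP-D3(BJ)/def2-SVP in the gas phase, in electronic energy, above the separated molecules. Next to it goes a -23.1 kcal/mol reaction energy at PBE0-D3(BJ)/def2-TZVP//B3LYP-D3(BJ)/def2-SVP in the gas phase, in electronic energy, between the separate, relaxed molecules of the two sides. With B3LYP-D3(BJ)/def2-SVP as the reference, PBE0-D3(BJ)/def2-TZVP//B3LYP-D3(BJ)/def2-SVP gives a barrier, counted from the separated molecules, that is 4.8 kcal/mol higher, in electronic energy in the gas phase.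

That leaves a third functional, which we can take on each of the two basis sets. On the basis set of the geometry, the calculation arrives at a barrier of 18.1 kcal/mol at ωB97X-D/def2-SVP//B3LYP-D3(BJ)/def2-SVP in the gas phase, in electronic energy, above the separated molecules. The reaction energy column receives a -28.8 kcal/mol reaction energy at ωB97X-D/def2-SVP//B3LYP-D3(BJ)/def2-SVP in the gas phase, in electronic energy, between the separate, relaxed molecules of the two sides. With B3LYP-D3(BJ)/def2-SVP as the reference, ωB97X-D/def2-SVP//B3LYP-D3(BJ)/def2-SVP gives a barrier, counted from the separated molecules, that is 4.5 kcal/mol higher, in electronic energy in the gas phase.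

And on the second basis set? The last row of the board carries a barrier of 23.6 kcal/mol at ωB97X-D/def2-TZVP//B3LYP-D3(BJ)/def2-SVP in the gas phase, in electronic energy, above the separated molecules. Beside that entry stands a -20.9 kcal/mol reaction energy at ωB97X-D/def2-TZVP//B3LYP-D3(BJ)/def2-SVP in the gas phase, in electronic energy, between the separate, relaxed molecules of the two sides. With B3LYP-D3(BJ)/def2-SVP as the reference, ωB97X-D/def2-TZVP//B3LYP-D3(BJ)/def2-SVP gives a barrier, counted from the separated molecules, that is 10.0 kcal/mol higher, in electronic energy in the gas phase.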